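The bonds to be made in `COC(=O)Oc1cccc([C:2]#[N+:1][S-:3])c1.Cl[C:8]#[CH:5]>>COC(=O)Oc1cccc(-[c:2]2[n:1][s:3][cH:5][c:8]2Cl)c1` are C2-C8 and S3-C5: each new bond joins one end of the three-atom chain C2, N1, S3 to one carbon of chloroacetylene. That chain stands on a benzene ring, and C2 is the atom bonded directly to the ring. C2 holds a triple bond to N1, which bears a formal positive charge, and N1 is bonded to the terminal sulfur S3, which bears a formal negative charge. The ring position meta to C2 carries a methyl carbonate group, joined to the ring through an oxygen atom, with a methoxy group on its carbonyl carbon. In the other molecule, a triple bond links C8 and C5; C8 bears the chlorine atom and C5 bears the hydrogen atom. The product is an isothiazole, with a new five-membered ring. Its ring runs through C2, N1, S3, C5 and C8, and the triple bonds drawn for C2-N1 and C8-C5 have become ring bonds. In that ring C2 bears the benzene ring, C8 the chlorine and C5 the hydrogen, while N1 and S3 carry no formal charge. 37 reactions that we have computed ourselves make up a card (the numbers of one class's reactions, counted together) of this reaction's class: each is, as drawn, a 1,3-dipolar cycloaddition of a nitrile sulfide to an alkyne; they all pair a nitrile sulfide with a terminal alkyne; the card takes, of each reaction, the path that bonds the substituted carbon of the alkyne to the carbon end of the dipole. At ωB97M-V/def2-TZVP//B3LYP-D3(BJ)/def2-SVP in the gas phase, all energies are electronic; a barrier counts from the separated molecules. The card's median barrier is 11.8 kcal/mol, and eight of ten of its barriers lie between 10.7 kcal/mol and 12.5 kcal/mol. As an estimate for a member left out, the median of the others has a mean absolute error of 0.6 kcal/mol; for 100% of the members it lies within two kcal/mol. The other members' median gives this reaction 11.8 kcal/mol. Computed for this reaction itself, the barrier is 11.7 kcal/mol. Of the card's barriers eight in ten fill a range, and this one lies inside it. The estimate stands 0.1 kcal/mol too high, which is smaller than the 0.6 kcal/mol that the card errs by on the mean. At the saddle point, eight of ten of the card's reactions show C2-C8 at 2.38 Å to 2.40 Å; estimate 2.38 Å, calculation 2.38 Å; eight of ten of the card's reactions show S3-C5 at 2.66 Å to 2.68 Å; estimate 2.67 Å, calculation 2.66 Å.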